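Which bonds have to be made and broken in `Fc1ccc([N:1]=[N+:6]=[N-:3])cc1.CC(=O)OC[C:8]#[C:5]C>>CC(=O)OC[c:8]1[n:3][n:6][n:1](-c2ccc(F)cc2)[c:5]1C`, and what sits at the reacting atoms? As drawn, from left to right, this step is a 1,3-dipolar cycloaddition of an azide to an alkyne.

Two bonds form, N1-C5 and N3-C8, and none breaks: the product holds every atom of both reactants. The azide `[N-:3]=[N+:6]=[N:1]c1ccc(F)cc1` is a chain of three nitrogens, N1, N6 and N3. N1 carries a phenyl ring with a fluorine para to it, N6 bears the formal positive charge and N3 the formal negative charge. The two new bonds are made at the ends of this chain, N1 and N3, and N6 in the middle takes none. The alkyne `C[C:5]#[C:8]COC(C)=O` has its triple bond between C5 and C8, and its two ends carry different groups. C5 bears a methyl group. C8 bears a methylene group whose oxygen belongs to an acetate ester. In the product `CC(=O)OC[c:8]1[n:3][n:6][n:1](-c2ccc(F)cc2)[c:5]1C`, C5, C8, N3, N6 and N1 make up a five-membered triazole ring. N1-N6, N6-N3 and C5-C8 all end as bonds of that ring, and the formal charges on N6 and N3 are gone. The aryl group on N1 and the methyl group on C5 stand on neighbouring ring atoms, and the acetoxymethyl group stands on C8, beside N3.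

The barriers told here are electronic energies, all at B3LYP-D3(BJ)/def2-SVP; the zero of every barrier is the separated molecules; every structure stays as optimised in the gas phase; a solvent model changes the energy alone. This step has a barrier of 13.3 kcal/mol in the gas phase and one of 14.3 kcal/mol in a conductor-like polarizable continuum model of toluene: a change of +1.0 kcal/mol. Across the 486 steps counted in this class, the shifts centre on a median of +1.1 kcal/mol, with eight of ten inside +0.6 kcal/mol to +1.7 kcal/mol; this step, itself counted, lies within that span. For a further step that belongs to this class, the estimate of the barrier in the conductor-like model of toluene is the value in the gas phase plus 1.1 kcal/mol, the margin being 0.6 kcal/mol (so far does the span reach from its median); the margin speaks of the shift alone and leaves open whether the continuum model is right; with 0.6 kcal/mol of margin on 1.1 kcal/mol, eight cases of ten share the sign of the shift, while its size runs from +0.6 kcal/mol to +1.7 kcal/mol. Taking this step as the case, 13.3 kcal/mol plus 1.1 kcal/mol is 14.4 kcal/mol; computed in the conductor-like model of toluene, the barrier is 14.3 kcal/mol, and that leaves 0.1 kcal/mol, inside the margin; without the 1.1 kcal/mol of the rule the gap is 1.0 kcal/mol.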